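Start with the groups on the reacting atoms in `CO[C:2]([O:1][C@@H:4](Oc1ccccc1)[CH:3]=[CH2:6])=[CH2:5]>>CO[C:2](=[O:1])[CH2:5][CH2:6]/[CH:3]=[CH:4]/Oc1ccccc1`. C2 carries a methoxy group and O1, and a double bond joins it to the methylene end C5. C4 carries a phenoxy group and O1. Next to C4 stands C3, which has a double bond to the methylene end C6.

What has to happen? C5-C6 forms and O1-C4 breaks. C2-O1 rises to a double bond, and so does C4-C3, while C5-C2 and C3-C6 each drop to a single bond. In the transition state the reacting atoms form a ring of six atoms, a chair. As drawn, from left to right, this step is a Claisen-type [3,3]-sigmatropic rearrangement of an allyl vinyl or allyl aryl ether, sulfide or amine.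

What would you forecast from the structures alone? The forecaster reasoned that the methoxy group on C2 should stabilise the partial positive charge building there as O1-C4 loosens. It reasoned that the phenoxy group on C4 should stabilise cationic character there and lower the barrier further. It expected the strong carbon-oxygen double bond of the ester to make the step strongly favourable. It thought that conjugation of the new C4-C3 double bond with the phenoxy oxygen would add a little stabilisation.

Before any number, fix the terms: unless something else is named, barriers are counted from the reactant at its lowest located minimum and given in electronic energy, in the gas phase, at ωB97M-V/def2-TZVP//B3LYP-D3(BJ)/def2-SVP. How high is the barrier, then? The calculation gives a 23.7 kcal/mol barrier above the reactant at its lowest located minimum, in electronic energy at ωB97M-V/def2-TZVP//B3LYP-D3(BJ)/def2-SVP in the gas phase. The blind forecast of 22.0 kcal/mol for the barrier in electronic energy above the reactant at its lowest located minimum at ωB97M-V/def2-TZVP//B3LYP-D3(BJ)/def2-SVP in the gas phase came out 1.7 kcal/mol too low, which counts as a hit.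

But is that the only number you can quote for this saddle point? Take zero-point energy first: the step then shows a 22.6 kcal/mol barrier above the reactant at its lowest located minimum, in electronic energy with zero-point energy at ωB97M-V/def2-TZVP//B3LYP-D3(BJ)/def2-SVP in the gas phase. Enthalpy comes next, with a 22.4 kcal/mol barrier above the reactant at its lowest located minimum, in enthalpy at ωB97M-V/def2-TZVP//B3LYP-D3(BJ)/def2-SVP in the gas phase. Free energy in its harmonic treatment yields a 23.0 kcal/mol barrier above the reactant at its lowest located minimum, in free energy (harmonic, 1 atm) at ωB97M-V/def2-TZVP//B3LYP-D3(BJ)/def2-SVP in the gas phase. And the treatment of low modes? It brings a 22.8 kcal/mol barrier above the reactant at its lowest located minimum, in free energy (low modes after Grimme, 1 atm) at ωB97M-V/def2-TZVP//B3LYP-D3(BJ)/def2-SVP in the gas phase.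

The standard state of a free energy for a dissolved species is the fixed concentration at which that species is taken to stand. On that footing the harmonic treatment yields a 23.0 kcal/mol barrier above the reactant at its lowest located minimum, in free energy (harmonic, 1 M) at ωB97M-V/def2-TZVP//B3LYP-D3(BJ)/def2-SVP in the gas phase. The low-mode treatment brings a 22.8 kcal/mol barrier above the reactant at its lowest located minimum, in free energy (low modes after Grimme, 1 M) at ωB97M-V/def2-TZVP//B3LYP-D3(BJ)/def2-SVP in the gas phase.

Where does the step lead? The path ends with a -37.8 kcal/mol reaction energy between the minima at the two ends of the path, in electronic energy at ωB97M-V/def2-TZVP//B3LYP-D3(BJ)/def2-SVP in the gas phase. The calculation also has a -38.1 kcal/mol reaction energy between the minima at the two ends of the path, in electronic energy at B3LYP-D3(BJ)/def2-SVP in the gas phase. Next stands a -33.4 kcal/mol reaction energy between the reactant and the product, each at its lowest located minimum, in electronic energy at ωB97M-V/def2-TZVP//B3LYP-D3(BJ)/def2-SVP in the gas phase. The blind forecast of -23.0 kcal/mol for the reaction energy in electronic energy between the reactant and the product, each at its lowest located minimum at ωB97M-V/def2-TZVP//B3LYP-D3(BJ)/def2-SVP in the gas phase came out 10.4 kcal/mol too high.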